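The forecaster thought at once of a nitrogen shifting from one carbon to another across a third. I write the reactant down for myself: `C/[C:9]([C:6](=[O:1])[NH2:2])=[CH:8]/O`. The product is `C[C:9](=[C:6]=[O:1])[C@H:8](O)[NH2:2]`.

I read the drawings. N2 sits on the carbonyl carbon C6. C6 is joined to C9. C9 carries a methyl group and a double bond to C8. C8 carries the hydroxyl group. In the product N2 sits on C8, beside that hydroxyl group. So C6-N2 breaks. And N2-C8 forms. C9-C8 drops to a single bond. C6-C9 rises to a double bond. I commit to that list and move on.

The reacting atoms are N2, C6, C9 and C8. At the transition state they make a ring of four atoms.

Now the forecast, retold. The forecaster reasoned that the bridging nitrogen would overlap poorly with both carbons at once. It reasoned that the stabilisation of the amide would be destroyed on the way. The forecaster judged the product to be less stable than the reactant. The methyl and hydroxyl groups were expected to give only mild help. A high barrier was therefore expected. The forecaster argued that such a climb should put the transition state close to the product. The bond from N2 to C6 should then already be long. The bond from N2 to C8 should be the shorter of the two, with the nitrogen expected closer to its destination than to its origin.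

That is the forecast. Now I go through the calculation, item by item.

Geometry comes before anything else. I start with the new contact. The optimised saddle point has an N2-C8 distance of 2.03 Å at the transition state. For scale, the finished bond shows an N2-C8 distance of 1.44 Å at the product end of the path. On this distance, the blind forecast of 1.85 Å for N2-C8 at the transition state came out 0.18 Å too short.

Next the old bond. The amide starts with a C6-N2 distance of 1.36 Å at the reactant end of the path. At the top of the path I find a C6-N2 distance of 1.53 Å at the transition state. The forecast of 2.00 Å for C6-N2 came out 0.47 Å too long.

I set the two side by side: N2-C8 at the transition state, 2.03 Å, is longer than C6-N2, 1.53 Å.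

Lengths are one measure. Bond orders are another, and I need a convention for them: bond orders are Wiberg bond orders in the IAO basis and charges are IAO charges, at B3LYP-D3(BJ)/def2-SVP. The nitrogen carries an N2-C8 bond order of 0.43 at the transition state and a C6-N2 bond order of 0.84. The carbon frame shows a C9-C8 bond order of 1.21 and a C6-C9 bond order of 1.31. The carbonyl has a C6-O1 bond order of 1.68.

How far along is each bond? N2-C8 stands at 41% of its change in bond order. C6-N2 stands at 32% of its change in bond order. As for both, the two forming and breaking bonds have made 36% of their change in bond order on average. The calculation also assigns a synchronicity of 0.88 at the transition state, and along the path the bonds change in one stage.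

Where does that place the saddle point on the path? The blind forecast that the transition state would be late does not hold: this is an early transition state.

A look at the charges. C8 goes from 0.06 e on C8 at the reactant end of the path to 0.24 e on C8 at the transition state. N2 goes from -0.49 e on N2 at the reactant end of the path to -0.46 e on N2 at the transition state.

Now the energies. A convention is due here too: unless something else is named, an energy here is an electronic energy at ωB97M-V/def2-TZVP on geometries from B3LYP-D3(BJ)/def2-SVP in the gas phase, and a barrier is counted from the minimum at the reactant end of the path. The two ends of the path are separated by a 22.7 kcal/mol reaction energy in electronic energy between the minima at the two ends of the path at ωB97M-V/def2-TZVP//B3LYP-D3(BJ)/def2-SVP in the gas phase. The climb itself comes out as a barrier of 60.0 kcal/mol in electronic energy above the minimum at the reactant end of the path at ωB97M-V/def2-TZVP//B3LYP-D3(BJ)/def2-SVP in the gas phase. Regarding that height, the blind forecast of 52.0 kcal/mol for the barrier in electronic energy above the minimum at the reactant end of the path at ωB97M-V/def2-TZVP//B3LYP-D3(BJ)/def2-SVP in the gas phase came out 8.0 kcal/mol too low.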